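The bonds to be made and broken stand at the named atoms of `CO[C:9]1=[C:5](C)[CH2:3][CH:4]=[CH:10][CH2:7]1>>CO[c:9]1[c:5](C)[cH:3][cH:4][cH:10][cH:7]1.[H][H]`. The step drawn here, read from left to right, is a loss of dihydrogen from a cyclohexa-1,4-diene to an arene. H3-H7 is the one bond that forms, and H3-C3 and C7-H7 are the two that break. The reactant `CO[C:9]1=[C:5](C)[CH2:3][CH:4]=[CH:10][CH2:7]1` is a six-membered ring in which C3 and C7 are methylene carbons, with H3 on C3 and H7 on C7. C3 is bonded to C5 and C4, and C7 to C9 and C10. C5 bears a methyl group and C9 a methoxy group; C5-C9 and C10-C4 are the two ring double bonds. H3 and H7 leave their carbons and pair as dihydrogen, `[H][H]`. C3-C4, C3-C5, C9-C7 and C7-C10, drawn single in the reactant, gain double-bond character as ring bonds of the arene `COc1ccccc1C`. One level serves throughout, B3LYP-D3(BJ)/def2-SVP, and the energies are electronic; each barrier stands above the reactant at its lowest located minimum; every structure stays as optimised in the gas phase; a solvent model changes the energy alone. From the gas phase to a conductor-like polarizable continuum model of toluene this step's barrier goes from 47.6 kcal/mol to 47.3 kcal/mol: a change of -0.3 kcal/mol. Across the 117 steps counted in this class, the barrier shifts by a median of -0.2 kcal/mol, in eight of ten steps by -0.3 kcal/mol to -0.1 kcal/mol; this step, itself counted, lies at the lower edge of that span. With a further step of the class in view, the barrier in the conductor-like model of toluene is estimated as the one in the gas phase less 0.2 kcal/mol; that estimate has a margin of 0.1 kcal/mol, the farthest that the span runs from its median; the margin is as wide as the shift scatters in the class and says nothing of a model's accuracy. This step's barrier by the rule is 47.6 kcal/mol less 0.2 kcal/mol, which is 47.4 kcal/mol, beside 47.3 kcal/mol computed in the conductor-like model of toluene; the two lie 0.1 kcal/mol apart, inside the margin; with nothing taken off the gap would be 0.3 kcal/mol.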